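`C/[C:3](O)=[N:6]\[NH:2][CH2:9][CH2:8]O`

Bonds to make and break. C8-C3 forms. C8-C9 breaks. That is the skeleton of the step, and I keep it in view.

The starting structure is `C/[C:3](O)=[N:6]\[NH:2][CH2:9][CH2:8]O`. C9 and C8 are the two methylene carbons of the chain on N2. C8 carries the hydroxyl group. C3 carries a methyl group and a hydroxyl group and is drawn with a double bond to N6.

Now I move C8. It leaves C9 and attaches to C3. What does that do to the atoms in between? C3-N6 drops to a single bond. N2-N6 rises to a double bond. The result is `C[C@@:3](O)(/[N:6]=[NH+:2]\[CH2-:9])[CH2:8]O`. C3 now has four single bonds. N2 is drawn with a positive charge, C9 with a negative one.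

I count the reacting atoms: C8, C9, N2, N6, C3. At the saddle point they form a ring of five atoms.

How high is the barrier for this carbon shift? What separates the two minima in energy? And how does the number depend on the level that is named with it?

I fix the convention: unless something else is named, an energy here is an electronic energy at B3LYP-D3(BJ)/def2-SVP in the gas phase, and a barrier is counted from the minimum at the reactant end of the path.

For the climb, the optimised structures have a barrier of 72.2 kcal/mol in electronic energy above the minimum at the reactant end of the path at B3LYP-D3(BJ)/def2-SVP in the gas phase. Between the ends of the path I find a reaction energy in electronic energy between the minima at the two ends of the path at B3LYP-D3(BJ)/def2-SVP in the gas phase that comes to 29.7 kcal/mol.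

Now the other levels, as single points, one name at a time.

I start with the same basis set, and the computed result is a barrier of 74.9 kcal/mol in electronic energy above the minimum at the reactant end of the path at B3LYP/def2-SVP//B3LYP-D3(BJ)/def2-SVP in the gas phase. As for the shift, going from B3LYP-D3(BJ)/def2-SVP to B3LYP/def2-SVP//B3LYP-D3(BJ)/def2-SVP, in electronic energy in the gas phase, raises the barrier, counted from the minimum at the reactant end of the path, by 2.7 kcal/mol. This level also gives a reaction energy in electronic energy between the minima at the two ends of the path at B3LYP/def2-SVP//B3LYP-D3(BJ)/def2-SVP in the gas phase that comes to 30.6 kcal/mol.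

Next level, with the other basis set. Here the saddle point stands at a barrier of 77.4 kcal/mol in electronic energy above the minimum at the reactant end of the path at M06-2X/def2-TZVP//B3LYP-D3(BJ)/def2-SVP in the gas phase. Against the geometry's own level, going from B3LYP-D3(BJ)/def2-SVP to M06-2X/def2-TZVP//B3LYP-D3(BJ)/def2-SVP, in electronic energy in the gas phase, raises the barrier, counted from the minimum at the reactant end of the path, by 5.2 kcal/mol. The two minima are separated by a reaction energy in electronic energy between the minima at the two ends of the path at M06-2X/def2-TZVP//B3LYP-D3(BJ)/def2-SVP in the gas phase that comes to 32.5 kcal/mol.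

One level remains. It yields a barrier of 78.5 kcal/mol in electronic energy above the minimum at the reactant end of the path at ωB97M-V/def2-TZVP//B3LYP-D3(BJ)/def2-SVP in the gas phase. For the ends of the path there is a reaction energy in electronic energy between the minima at the two ends of the path at ωB97M-V/def2-TZVP//B3LYP-D3(BJ)/def2-SVP in the gas phase that comes to 33.5 kcal/mol. As for its shift, going from B3LYP-D3(BJ)/def2-SVP to ωB97M-V/def2-TZVP//B3LYP-D3(BJ)/def2-SVP, in electronic energy in the gas phase, raises the barrier, counted from the minimum at the reactant end of the path, by 6.2 kcal/mol.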